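At the reactant end of the path stands one molecule, `FC(F)(F)[CH2:5][CH2:1][O:6][CH:2]=[O:7]`, with every bond as drawn. It is a formate ester. The formyl carbon C2 carries the carbonyl oxygen O7 and the ester oxygen O6, and O6 is joined to the methylene carbon C1. Next to C1 sits C5, which bears the trifluoromethyl group and the hydrogen H5. The products are formic acid, `[OH:7][CH:2]=[O:6]`, and the alkene `FC(F)(F)[CH:5]=[CH2:1]`.

A comparison of the two sides gives the list of changes. A new bond H5-O7 forms. The bond H5-C5 breaks, and so does C1-O6. C5-C1 rises to a double bond. Inside the formate unit the two oxygens exchange their roles: O6-C2 rises to a double bond, and C2-O7 drops to a single bond. The atoms H5, O7, C2, O6, C1 and C5 are linked in a closed chain by these bonds, and at the transition state the reacting atoms form a ring of six atoms.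

Three questions are open. Does the hydrogen pass from C5 to O7 in the same stage in which the ester oxygen leaves C1? Where on the path does the transition state lie? How high is the barrier?

Two conventions come in front of the numbers. For energies, barriers are counted from the minimum at the reactant end of the path; unless something else is named they are given in electronic energy, in the gas phase, at B3LYP-D3(BJ)/def2-SVP. For the state of a bond, bond orders are Wiberg bond orders in the IAO basis.

On the number of stages, the path has a single stage. The path is then followed through the three bonds that form or break. The things to look at on the way up are the distance from H5 to the carbonyl oxygen and the length of the bond from C1 to the ester oxygen: at 25% of the stretch of the path in which the bonds change the electronic energy at B3LYP-D3(BJ)/def2-SVP in the gas phase is 30.9 kcal/mol above the minimum at the reactant end of the path, with H5-O7 at 1.60 Å (bond order 0.10), H5-C5 at 1.10 Å (0.78), C1-O6 at 1.74 Å (0.78).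

The next thing to locate is the top of the profile. According to the calculation, the transition state lies at 46% of the stretch of the path in which the bonds change, and judged by how far the bond changes have come, the transition state is central. The structure there shows where the hydrogen stands between its two partners: at 46% of the stretch of the path in which the bonds change the electronic energy at B3LYP-D3(BJ)/def2-SVP in the gas phase is 47.7 kcal/mol above the minimum at the reactant end of the path, with H5-O7 at 1.20 Å (bond order 0.45), H5-C5 at 1.42 Å (0.38), C1-O6 at 1.88 Å (0.46).

How do the three bonds stand relative to one another along the path? For the hydrogen transfer, H5-C5 is half changed at 43% of the stretch of the path in which the bonds change and H5-O7 is half changed at 44% of that stretch. For the departure of the ester oxygen, C1-O6 is half changed at 45% of that stretch.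

The height of the saddle point is the remaining question. The path's own profile yields a barrier of 47.7 kcal/mol in electronic energy above the minimum at the reactant end of the path at B3LYP-D3(BJ)/def2-SVP in the gas phase. A single-point energy on the same geometries gives a barrier of 50.8 kcal/mol in electronic energy above the minimum at the reactant end of the path at ωB97M-V/def2-TZVP//B3LYP-D3(BJ)/def2-SVP in the gas phase.

Beyond the saddle point the matter of interest is how the acid and the alkene stand to each other near the product end, read from the separations of H5 from C5 and of C1 from O6: at 96% of the stretch of the path in which the bonds change the electronic energy at B3LYP-D3(BJ)/def2-SVP in the gas phase is 28.6 kcal/mol above the minimum at the reactant end of the path, with H5-O7 at 0.98 Å (bond order 0.77), H5-C5 at 1.91 Å (0.06), C1-O6 at 2.31 Å (0.06).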